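Look at this step with me: `O=C1CC[N+:8](=[CH2:1])[N-:9]1.CS(=O)(=O)[C:5](C)=[CH2:2]>>CS(=O)(=O)[C@:5]1(C)[N:9]2C(=O)CC[N:8]2[CH2:1][CH2:2]1`. What sits on the reacting atoms? C1 is a methylene end on N8, and N8 carries the positive charge. N9 is bonded to N8, carries the negative charge and is also bonded to the carbonyl carbon of the ring. On the other molecule, C5 holds a methyl group and the methylsulfonyl group, while C2 is a plain methylene end. Which bonds have to change? C1-C2 forms and N9-C5 forms, and a new ring closes through N8. C1-N8 and C2-C5 each drop to a single bond.

The step drawn here, read from left to right, is a 1,3-dipolar cycloaddition of an azomethine imine to an alkene.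

The saddle point in the calculation has the exo shape, with the methylsulfonyl group as reference. How high does it stand? And how many numbers can you fairly call its barrier?

You need a convention before any number: unless something else is named, an energy here is an electronic energy at ωB97M-V/def2-TZVP on geometries from B3LYP-D3(BJ)/def2-SVP in the gas phase, and a barrier is counted from the separated molecules. For this saddle point the calculation gives a barrier above the separated molecules, in electronic energy at ωB97M-V/def2-TZVP//B3LYP-D3(BJ)/def2-SVP in the gas phase that comes to 3.3 kcal/mol. Is that the end of the matter? It is one barrier, and the same saddle point carries others.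

What about zero-point energy? Here you find a barrier above the separated molecules, in electronic energy with zero-point energy at ωB97M-V/def2-TZVP//B3LYP-D3(BJ)/def2-SVP in the gas phase that comes to 5.2 kcal/mol. Enthalpy comes next, and the saddle point shows a barrier above the separated molecules, in enthalpy at ωB97M-V/def2-TZVP//B3LYP-D3(BJ)/def2-SVP in the gas phase that comes to 4.4 kcal/mol. Now take free energy, and you read a barrier above the separated molecules, in free energy (harmonic, 1 atm) at ωB97M-V/def2-TZVP//B3LYP-D3(BJ)/def2-SVP in the gas phase that comes to 19.5 kcal/mol. Treat the low modes differently, and the calculation has a barrier above the separated molecules, in free energy (low modes after Grimme, 1 atm) at ωB97M-V/def2-TZVP//B3LYP-D3(BJ)/def2-SVP in the gas phase that comes to 19.6 kcal/mol.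

One choice remains. What is a standard state? It is the reference condition at which every species is counted: a fixed pressure for a gas, a fixed concentration for a dissolved species. Switch that reference, and the harmonic treatment comes to a barrier above the separated molecules, in free energy (harmonic, 1 M) at ωB97M-V/def2-TZVP//B3LYP-D3(BJ)/def2-SVP in the gas phase that comes to 17.6 kcal/mol. The treatment after Grimme stands at a barrier above the separated molecules, in free energy (low modes after Grimme, 1 M) at ωB97M-V/def2-TZVP//B3LYP-D3(BJ)/def2-SVP in the gas phase that comes to 17.7 kcal/mol.

And where does the step lead? The path shows a reaction energy of -32.5 kcal/mol between the minima at the two ends of the path, in electronic energy at B3LYP-D3(BJ)/def2-SVP in the gas phase. It also has a reaction energy of -34.6 kcal/mol between the minima at the two ends of the path, in electronic energy at ωB97M-V/def2-TZVP//B3LYP-D3(BJ)/def2-SVP in the gas phase.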